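Groups at the reacting atoms, straight from the drawing: `C[C:2](=[CH2:1])[CH-:4][N+:7](c1ccc([N+](=O)[O-])cc1)=[CH2:5]>>C[C:2]1=[CH:4][N:7](c2ccc([N+](=O)[O-])cc2)[CH2:5][CH2:1]1`. Start with the two carbons that end up bonded to each other. C1 is a terminal methylene end, with two hydrogens and its double bond to C2. C5 is also a methylene end, with two hydrogens and its double bond to N7. Neither of these two carries a substituent. The groups sit on the neighbours. C2, next to C1, bears a methyl group. N7, next to C5, bears a phenyl ring with a nitro group para to the nitrogen. C4 stands between C2 and N7 and carries one hydrogen. The drawing puts the formal negative charge on C4 and the formal positive charge on N7. As drawn, from left to right, this step is a 1,5-electrocyclisation of a C-vinyl azomethine ylide.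

Now the step itself, bond by bond. The open chain on the left runs C1, C2, C4, N7, C5, with a double bond drawn at each end of it: one between C1 and C2, the other between N7 and C5. The two end atoms of the chain are the ones that meet. C5-C1 forms, and it is the one new bond of the step. Nothing breaks outright. The rest is a shift of the drawn double bonds. C2-C1 drops to a single bond. N7-C5 drops to a single bond. C4-C2 rises to a double bond.

The product has a five-membered ring. Going round it, the members are C2, C4, N7, C5 and C1. The methyl group stays on C2, which is now an alkene carbon, and C4 is the other alkene carbon, still with its one hydrogen. C1 and C5 are now neighbouring methylene carbons of the ring. N7 has three single bonds, to C4, to C5 and to the aryl ring, and the formal charges on C4 and N7 are gone. The nitro group and its aryl ring are drawn the same on both sides.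

A bond's progress is the share made of its change in Wiberg bond order from end to end of the path; the energies, electronic, in the gas phase, at B3LYP-D3(BJ)/def2-SVP, count from the minimum at the reactant end of the path. This step's barrier is 7.2 kcal/mol and its reaction energy -50.9 kcal/mol. At the saddle point C5-C1 measures 2.55 Å (bond order 0.41). At the saddle point the forming bond has come 29% of its way; its class, 104 steps computed alike, has a median of 31%, with eight of ten from 30% to 33%: this step lies at the lower edge of that span, within a point of its end. These steps split at their median reaction energy, -41.0 kcal/mol: the more downhill half has its saddle points at a median of 31%, the other half at 32%: within a point of each other: in this class the two halves do not part; this step is of the more downhill half. Its class beside two others computed alike, in the order of their median reaction energies; each gives that median and the median of how far the bonds have come at the saddle points: this step's class, 104 steps: -41.0 kcal/mol, 31%; a six-electron ring closure of a dienylketene to a cyclohexa-2,4-dienone, 176 steps: -29.4 kcal/mol, 26%; a 1,2-shift of silicon from carbon to oxygen in an acylsilane, 56 steps: +31.7 kcal/mol, 53%. Within 2 points of the median of this step's class: there lie eight of ten or more of its steps, and so much a next step of the class has to allow for.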